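`C[C@H]1C[O:7][C@@H:9]([CH3:8])[O:6]1`

C9, the reacting carbon, stands between two ring oxygens, O6 and O7, and carries a methyl group through C8 and a hydrogen, H9, in the step `C[C@H]1C[O:7][C@@H:9]([CH3:8])[O:6]1>>C[C@H]1C[O+:7]=[C-:9][O:6]1.[CH4:8]`. Steps of two public data sets, computed anew, with the same pattern of forming, breaking and order-changing bonds between the same elements make up its class. The reactant is a dimethyl-substituted dioxolane, a saturated five-membered ring of two oxygens and three carbons, with C9 as its acetal carbon. Beyond O7 the ring continues to a methylene carbon, and beyond O6 to a ring carbon that bears the second methyl group and a hydrogen of its own. These two unlabelled ring carbons are joined to each other, and their bonds, like those of the second methyl group, stay as drawn on both sides of the arrow. C8 is a methyl carbon with three hydrogens besides the one it receives, and H9 is the one hydrogen on C9. In the step, the C9-H9 bond breaks, the C9-C8 bond breaks and the C8-H9 bond forms, so the methyl group and the hydrogen leave C9 as one molecule, methane. At the saddle point, three of the five named atoms form a ring: C8, H9 and C9, the atoms of those three bonds. The O7-C9 and C9-O6 bonds lie outside it. In the ring product, C9 bears the two ring oxygens and nothing else. The O7-C9 bond rises to a double bond, with a formal positive charge on O7 and a formal negative charge on C9. The C9-O6 bond is drawn single on both sides. On geometries from B3LYP-D3(BJ)/def2-SVP throughout: electronic energies in the gas phase, with barriers from the minimum at the reactant end of the path. Between B3LYP/def2-SVP and B3LYP-D3(BJ)/def2-SVP this step's barrier moves by -1.0 kcal/mol: from 80.9 kcal/mol to 79.9 kcal/mol. That move has a median of -0.3 kcal/mol in its class (223 steps computed alike) and runs from -0.6 kcal/mol to +0.2 kcal/mol in eight of ten: this step lies under the lower end of that span. Between B3LYP/def2-SVP and B3LYP-D3(BJ)/def2-SVP the class's median move is small, -0.3 kcal/mol: on a next step of this class computed alike it is the allowance that counts: 0.5 kcal/mol around the barrier at B3LYP/def2-SVP with the median added, as in eight of ten or more of these steps. For this step the sum is 80.6 kcal/mol and the barrier at B3LYP-D3(BJ)/def2-SVP 79.9 kcal/mol: 0.7 kcal/mol apart, outside the allowance; with nothing added the two barriers lie 1.0 kcal/mol apart; this step is itself among the 223 steps counted.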